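`COC(=O)C[C@H:3]1O[CH2:4][CH:8]=[CH:9]1`

Student: What barrier does this ring face when it gives off H3 and H4, and how much does that number differ from level to level?

Tutor: Begin with the drawing, `COC(=O)C[C@@H:3]1[CH:9]=[CH:8][CH2:4]O1`. C3 carries H3, a methylene that leads on to the ester group, and the ring oxygen; its other ring neighbour is C9. The ring oxygen also joins C4, which carries H4 and a second hydrogen, and C4 is bonded to C8. C8 and C9 share the ring's double bond. The step drawn here, read from left to right, is a loss of dihydrogen from a five-membered ring (a 1,4-elimination across the ring).

Now look at the right-hand side: `COC(=O)C[c:3]1[cH:9][cH:8][cH:4]o1`, whose five-membered ring holds two double bonds, and `[H][H]`. The bond H3-C3 breaks, the bond C4-H4 breaks, and H3-H4 forms. C3-C9 rises to a double bond, C8-C4 rises to a double bond, and C9-C8 drops to a single bond.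

The saddle point and the minima on both sides were optimised at B3LYP-D3(BJ)/def2-SVP, and each further level is a single point on those geometries. Two questions are open. How high is the saddle point above the reactant? And what does the reaction cost or release, level by level?

Unless something else is named, an energy here is an electronic energy at B3LYP-D3(BJ)/def2-SVP in the gas phase, and a barrier is counted from the reactant at its lowest located minimum. For the geometry's own level, the calculation finds a barrier in electronic energy above the reactant at its lowest located minimum at B3LYP-D3(BJ)/def2-SVP in the gas phase that comes to 51.6 kcal/mol. Beside it stands a 13.4 kcal/mol reaction energy in electronic energy between the separate, relaxed molecules of the two sides at B3LYP-D3(BJ)/def2-SVP in the gas phase.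

Take next the level whose basis set carries the same family name as the geometry's own. PBE0-D3(BJ)/def2-TZVP yields a barrier in electronic energy above the reactant at its lowest located minimum at PBE0-D3(BJ)/def2-TZVP//B3LYP-D3(BJ)/def2-SVP in the gas phase that comes to 51.5 kcal/mol. For the reaction, the same single points give a 16.1 kcal/mol reaction energy in electronic energy between the separate, relaxed molecules of the two sides at PBE0-D3(BJ)/def2-TZVP//B3LYP-D3(BJ)/def2-SVP in the gas phase. Set against B3LYP-D3(BJ)/def2-SVP, PBE0-D3(BJ)/def2-TZVP//B3LYP-D3(BJ)/def2-SVP moves the barrier, counted from the reactant at its lowest located minimum, by 0.1 kcal/mol, which counts as about the same, both in electronic energy in the gas phase.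

Two levels remain, and they share one basis set. Start with M06-2X/6-311+G(d,p), where the computed result is a barrier in electronic energy above the reactant at its lowest located minimum at M06-2X/6-311+G(d,p)//B3LYP-D3(BJ)/def2-SVP in the gas phase that comes to 57.1 kcal/mol. Its counterpart for the reaction is a 15.5 kcal/mol reaction energy in electronic energy between the separate, relaxed molecules of the two sides at M06-2X/6-311+G(d,p)//B3LYP-D3(BJ)/def2-SVP in the gas phase. Set against B3LYP-D3(BJ)/def2-SVP, M06-2X/6-311+G(d,p)//B3LYP-D3(BJ)/def2-SVP raises the barrier, counted from the reactant at its lowest located minimum, by 5.4 kcal/mol, both in electronic energy in the gas phase.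

Last comes ωB97X-D/6-311+G(d,p), with a barrier in electronic energy above the reactant at its lowest located minimum at ωB97X-D/6-311+G(d,p)//B3LYP-D3(BJ)/def2-SVP in the gas phase that comes to 56.5 kcal/mol. The reaction there has a 16.9 kcal/mol reaction energy in electronic energy between the separate, relaxed molecules of the two sides at ωB97X-D/6-311+G(d,p)//B3LYP-D3(BJ)/def2-SVP in the gas phase. Set against B3LYP-D3(BJ)/def2-SVP, ωB97X-D/6-311+G(d,p)//B3LYP-D3(BJ)/def2-SVP raises the barrier, counted from the reactant at its lowest located minimum, by 4.9 kcal/mol, both in electronic energy in the gas phase.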